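Faced with `COC(=O)C[N+:5](=[CH2:1])[O-:6].C[C:4](C)=[CH2:3]>>COC(=O)C[N:5]1[CH2:1][C:4](C)(C)[CH2:3][O:6]1`, the forecaster reasoned from the outset that the two methyl groups on C4 would make this step harder. As drawn, from left to right, this step is a 1,3-dipolar cycloaddition of a nitrone to an alkene. Partner A is `[CH2:1]=[N+:5]([O-:6])CC(=O)OC`, which bears C1, N5 and O6, and partner B is `[CH2:3]=[C:4](C)C`, which bears C3 and C4. As drawn, two bonds form, C1-C4 and O6-C3, and a ring of five atoms closes through N5, C1, C4, C3 and O6. C1-N5 drops to a single bond, and so does C4-C3. C1 is an unsubstituted methylene end, N5 carries the methylene of the ester side chain, C3 is the terminal methylene of the alkene, and C4 carries the two methyl groups.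

The forecaster reasoned that the methyl groups would make the open terminal carbon C3 the more nucleophilic end of partner B. It reasoned that O6 should join that open carbon with ease. The forecaster expected bonding at C4 to cost energy, and it thought that C1-C4 should trail. The forecaster concluded that the transition state should be asynchronous and that O6-C3 should be clearly shorter than C1-C4. The climb from the complex of the two partners was expected to include an extra cost for the methyl groups on C4. The forecaster thought that twisting partner B would add to that climb as well. The forecaster judged that both forming bonds would still be long at the transition state. It judged that the new ring would be some way from its final geometry. The forecaster inferred that the transition state would be central.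

Turning to the calculation, the optimised saddle point has a single imaginary frequency of 413i cm-1. Along the path the bonds change in one stage. For the bond that joins C1 to C4, the optimised structure has a C1-C4 distance of 2.15 Å at the transition state. The forecast of 2.32 Å for C1-C4 turned out 0.17 Å too long. For the bond from O6 to C3, the same structure has an O6-C3 distance of 2.15 Å. The forecast of 2.05 Å for O6-C3 turned out 0.10 Å too short, which counts as a hit. Further on, the path ends with a C1-C4 distance of 1.56 Å at the product end of the path and an O6-C3 distance of 1.43 Å. Turning to the vibration itself, C1-C4 makes up 63% of the stretching of the two forming bonds in the imaginary mode, while O6-C3 makes up 37% of the stretching of the two forming bonds in the imaginary mode.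

Energies come next, and unless the sentence names something else, read every energy as electronic energy at ωB97M-V/def2-TZVP on geometries from B3LYP-D3(BJ)/def2-SVP in the gas phase and every barrier as measured from the complex of the two partners. Bending each molecule into the saddle-point geometry has its price: the electronic distortion energy of partner A at B3LYP-D3(BJ)/def2-SVP in the gas phase, 16.0 kcal/mol, is larger than that of partner B, 10.7 kcal/mol. Against that cost stands an electronic interaction energy of -16.0 kcal/mol between the two distorted partners at the transition state at B3LYP-D3(BJ)/def2-SVP in the gas phase. On the orbital side, the gap from the HOMO of partner A to the LUMO of partner B at B3LYP-D3(BJ)/def2-SVP, 6.8 eV, is larger than the gap from the HOMO of partner B to the LUMO of partner A at B3LYP-D3(BJ)/def2-SVP, 5.8 eV. From the separated molecules, the computed climb is a barrier of 10.6 kcal/mol in electronic energy above the separated molecules at B3LYP-D3(BJ)/def2-SVP in the gas phase. The step then has a barrier of 22.4 kcal/mol in electronic energy above the complex of the two partners at ωB97M-V/def2-TZVP//B3LYP-D3(BJ)/def2-SVP in the gas phase. The blind forecast of 16.0 kcal/mol for the barrier in electronic energy above the complex of the two partners at ωB97M-V/def2-TZVP//B3LYP-D3(BJ)/def2-SVP in the gas phase turned out 6.4 kcal/mol too low. The step as a whole comes to a -27.2 kcal/mol reaction energy in electronic energy between the minima at the two ends of the path at ωB97M-V/def2-TZVP//B3LYP-D3(BJ)/def2-SVP in the gas phase.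

Bonding at the saddle point is the remaining matter: bond orders are Wiberg bond orders in the IAO basis and charges are IAO charges, at B3LYP-D3(BJ)/def2-SVP. The structure carries C1-C4 with a bond order of 0.39 at the transition state and O6-C3 with a bond order of 0.35. Among the bonds already present in the partners, it has C1-N5 with a bond order of 1.35, C4-C3 with a bond order of 1.49 and N5-O6 with a bond order of 1.21. The charge on one carbon terminus runs from C1 with a charge of -0.25 e at the reactant end of the path to C1 with a charge of -0.19 e at the transition state. On the other partner, the path runs from C3 with a charge of -0.34 e at the reactant end of the path to C3 with a charge of -0.23 e at the transition state. In terms of progress, C1-C4 has made 41% of its change in bond order, and O6-C3 has made 36% of its change in bond order. On average the two forming bonds stand at 39% of their change in bond order. The blind forecast that the transition state would be central does not hold: this is an early transition state.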